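Every bond in this molecule is the same on both sides of the step, and a single drawing serves for start and end: `c12o[c:4]([CH:2]3[CH2:6][CH2:7][N:3]([CH2:5][CH2:1]3)S(C)(=O)=O)cc2cc(C(=O)N2CCC(N3C(OCc4ccccc34)=O)CC2)cc1`. The moving part is the ring C7-C6-C2-C1-C5-N3, at the sulfonyl end of the molecule. What happens here is a piperidine ring leaving its chair. Before anything else, a look at what hangs on that ring. N3 carries a methanesulfonyl group, with its sulfur bonded straight to the ring nitrogen. C2 sits across the ring from N3 and carries C4, a furan carbon of a benzofuran. OrbMol v2 (a neural network potential) gave geometries and energies. Further along, the benzene half of the benzofuran holds an amide carbonyl. The amide nitrogen belongs to another piperidine, and the far carbon of that ring holds the nitrogen of a cyclic carbamate fused to a further benzene ring. All of that rides along at the end of C2, while the folding stays inside the ring I named.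

The drawing leaves some things open. Where does C4 sit on the ring at the start? What shape does the ring leave for? How deep is the pucker at each stage of the walk? Does N3 keep its shape along the way, or does it open out? And what does the crossing cost?

Shape comes first. C4 on C2 is equatorial in the starting chair. The two minima are a chair and a twist-boat. The total pucker of the ring reads 0.61 Å in the transition state, against 0.57 Å in the chair and 0.74 Å in the twist-boat. Now for N3, the atom holding the methanesulfonyl group. In the chair the total of the bond angles around N3 is about 350°, at the saddle point 360°, in the twist-boat about 360°. The potential approximates ωB97M-V in def2-TZVPD. With the shapes in hand, the energies follow in the order of the walk. The scale is gas-phase electronic energy, from the starting minimum, unless noted. The ring pays a climb of 9.6 kcal/mol in electronic energy to the saddle point, and the same crossing costs a barrier of 9.2 kcal/mol in free energy at 298 K, Grimme's treatment of low modes. The barrier comes from a single starting conformer. Counted from the start, the final form is 5.9 kcal/mol higher in electronic energy. In free energy at 298 K the end lies at 5.8 kcal/mol against the start. The ring in its final form faces a barrier of 3.7 kcal/mol in electronic energy for the way back. The other chair lies beyond this step and was not calculated.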